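Which bonds have to be made and broken in `COC(=O)[C:4]1=[C:10](C(F)F)[O:2][C:3](=[O:5])[C:6]1=[O:8]>>COC(=O)[C:4]([C:10](C(F)F)=[O:2])=[C:6]=[O:8].[C-:3]#[O+:5]`? The step drawn here, read from left to right, is a loss of carbon monoxide from a furan-2,3-dione to an alpha-oxoketene. Two bonds have to break, O2-C3 and C3-C6, and both end at C3. No pair of atoms becomes newly bonded. The reactant is a five-membered ring of C4, C10, O2, C3 and C6, with O2 as its one ring oxygen. C3 is a carbonyl carbon, double-bonded to O5 and flanked by O2 and C6. C6 is a second carbonyl carbon, carrying O8 and bonded to C4. C4 and C10 are joined by the ring's double bond; C4 carries the methyl ester group and C10 the difluoromethyl group. C3 departs with O5 as carbon monoxide, where C3-O5 is drawn as a triple bond. O2-C10 rises to a double bond, and C10 becomes a ketone carbon between the difluoromethyl group and C4. C4-C10 drops to a single bond. C6-C4 rises to a double bond, and C4, C6 and O8 form the ketene unit of the open chain. Every barrier is taken from the reactant at its lowest located minimum; nothing was optimised in a solvent model: the gas-phase geometries are kept, and the energy in such a model is computed on them as they are; barriers are told in electronic energy, at B3LYP-D3(BJ)/def2-SVP. This step's barrier stands at 28.1 kcal/mol in the gas phase and at 29.0 kcal/mol in a conductor-like polarizable continuum model of toluene: a change of +0.9 kcal/mol. Looking at all 368 counted steps of this class, eight of ten shifts lie from +0.9 kcal/mol to +2.0 kcal/mol, around a median of +1.7 kcal/mol; this step is one of the counted; it lies at the lower edge of that span. Turning to a further step of this class, add 1.7 kcal/mol to the value in the gas phase, and the result estimates that step's barrier in the conductor-like model of toluene, the margin being 0.8 kcal/mol, the span's greatest distance from the median; the margin is on the shift alone, not on how true the continuum model is. On the present step 28.1 kcal/mol plus 1.7 kcal/mol comes out at 29.8 kcal/mol; the calculation in the conductor-like model of toluene gives 29.0 kcal/mol; the gap, 0.8 kcal/mol, lies inside the margin; without the 1.7 kcal/mol of the rule the gap is 0.9 kcal/mol.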